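`c1ccc(C/[N:1]=[CH:4]/[CH:7]=[CH:5]\[CH3:6])cc1>>c1ccc(C[NH:1]/[CH:4]=[CH:7]\[CH:5]=[CH2:6])cc1`

`Cc1ccc(/[N:1]=[CH:4]/[CH:7]=[CH:5]\[CH3:6])cc1>>Cc1ccc([NH:1]/[CH:4]=[CH:7]\[CH:5]=[CH2:6])cc1`

The pair shown is made of two reactions of a single class: each time, from left to right as drawn, a [1,5] sigmatropic shift of hydrogen from a methyl group, cis to the imine carbon and facing the lone pair of nitrogen, to the nitrogen of a 1-azadiene, giving a dienamine.

The single change between the two structures is the group on N1: a benzyl group in the benzyl member, a 4-methylphenyl group in the 4-methylphenyl member. The left-hand side of each reaction is an open-chain imine. Its chain runs from N1, double-bonded to C4, through C7, double-bonded to C5, to the methyl carbon C6, which carries H6. The right-hand side of each reaction is the dienamine, with the former H6 on N1 and C6 a methylene end. The two reactions share one set of bond changes. The N-H bond H6-N1 is new on the right-hand side, and H6-C6 is gone. C4-N1 drops to a single bond, as does C5-C7. C7-C4 rises to a double bond, and so does C6-C5. The benzyl group is attached to N1 through its methylene carbon, which bears the phenyl ring; the 4-methylphenyl group is attached to N1 through a ring carbon, and its methyl group stands on the ring carbon opposite. On both sides of each reaction the group sits directly on N1, one of the atoms whose bonds change.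

One definition serves both members: right-hand side less left-hand side, taken between the reactant and the product, each at its lowest located minimum; gas phase and electronic energy are common to the four reaction energies; the four numbers rest on the structures optimised at B3LYP-D3(BJ)/def2-SVP; which member has the lower, that is the more negative, reaction energy is said only for differences above 1.0 kcal/mol.

For the reaction energy at B3LYP-D3(BJ)/def2-SVP the calculation returns 1.7 kcal/mol for the benzyl member and -0.6 kcal/mol for the 4-methylphenyl member; the two differ by 2.3 kcal/mol, with the 4-methylphenyl member the lower.

The benzyl member has a reaction energy of 2.4 kcal/mol at B3LYP-D3(BJ)/def2-TZVP, the 4-methylphenyl member one of -0.5 kcal/mol; the difference comes to 2.9 kcal/mol, and the lower value belongs to the 4-methylphenyl member.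

Subtracting the benzyl member's reaction energy from the 4-methylphenyl member's gives the energy of a formal exchange: the 4-methylphenyl member's reaction forwards, the benzyl member's backwards.

Putting B3LYP-D3(BJ)/def2-TZVP in place of B3LYP-D3(BJ)/def2-SVP shifts the benzyl member's reaction energy by +0.7 kcal/mol and the 4-methylphenyl member's by +0.1 kcal/mol; the difference was -2.3 kcal/mol and becomes -2.9 kcal/mol: a change of 0.6 kcal/mol.

For this class the count runs over 161 pairs, which draw on 134 reactions: one reaction energy shifts by 0.4 kcal/mol and a pair's difference by 0.4 kcal/mol (median sizes); in eight pairs out of ten the difference changes by 1.1 kcal/mol at most; ranking is possible at B3LYP-D3(BJ)/def2-SVP for 106 pairs: at B3LYP-D3(BJ)/def2-TZVP the ranking comes out the same in 95, opposite in none, too close to call in 11; this pair was itself counted for the class.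

If a pair is a new one of this class, no correction is applied: the difference at B3LYP-D3(BJ)/def2-SVP is taken over at B3LYP-D3(BJ)/def2-TZVP, and eight times out of ten that misses by 1.1 kcal/mol or less; the lower member stays the lower in 95 of 106 pairs that can be ranked; in this class one reaction energy alone shifts no more than a difference changes: 0.4 kcal/mol against 0.4 kcal/mol in the median; what is measured is the change of level, not the error of either level.

This pair: a change of 0.6 kcal/mol in the difference, within the 1.1 kcal/mol that covers eight pairs in ten; at B3LYP-D3(BJ)/def2-SVP as at B3LYP-D3(BJ)/def2-TZVP, the lower reaction energy belongs to the 4-methylphenyl member.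

How often such an estimate holds was counted on some computed cases of the class; for further cases it may hold less often.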